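`CC[C:7]#[N+:3][N-:5]C.CC(C)(C)[C:9]#[CH:4]>>CC[c:7]1[n:3][n:5](C)[c:9](C(C)(C)C)[cH:4]1`

`CC[C:7]#[N+:3][N-:5]C.c1ccc([C:9]#[CH:4])nc1>>CC[c:7]1[n:3][n:5](C)[c:9](-c2ccccn2)[cH:4]1`

As drawn, from left to right, either reaction is a 1,3-dipolar cycloaddition of a nitrile imine to an alkyne.

Same in both: the nitrile imine. It is a three-atom chain C7, N3, N5, with an ethyl group on C7, a methyl group on N5, a triple bond C7-N3, a formal plus charge on N3 and a formal minus charge on N5. The alkyne is terminal in both as well: C4 carries a hydrogen, and C4-C9 is the triple bond. Two bonds form in each reaction, C7-C4 and N5-C9. No bond is drawn as breaking: C7-N3 and C4-C9 are triple bonds on the left and stay on as ring bonds on the right. One thing differs, the group on C9. The tert-butyl member has a tert-butyl group there, attached through its quaternary carbon. The 2-pyridyl member has a 2-pyridyl group, attached through the ring carbon next to the pyridine nitrogen. Either group sits directly on a reacting atom: C9 is one end of the new N5-C9 bond. Each product is a pyrazole, a five-membered ring of C7, N3, N5, C9 and C4, with ethyl on C7, methyl on N5, hydrogen on C4 and the member's own group on C9.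

At 1.0 kcal/mol or less a gap counts as too close to call; the kind of energy and the medium stay the same throughout: electronic energy, in the gas phase; either member's barrier starts from the separated molecules; the energies at both levels rest on the geometries optimised at B3LYP-D3(BJ)/def2-SVP.

At M06-2X/def2-TZVP one finds a barrier of 10.1 kcal/mol for the tert-butyl member and of 6.0 kcal/mol for the 2-pyridyl member: the 2-pyridyl member has the lower barrier, by 4.1 kcal/mol.

At ωB97M-V/def2-TZVP the barrier is 8.6 kcal/mol for the tert-butyl member and 5.0 kcal/mol for the 2-pyridyl member, a gap of 3.6 kcal/mol with the 2-pyridyl member as the lower.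

Set against M06-2X/def2-TZVP, ωB97M-V/def2-TZVP moves the tert-butyl member's barrier by -1.5 kcal/mol and the 2-pyridyl member's by -1.0 kcal/mol; the gap between the two, counted as the 2-pyridyl member's barrier less the tert-butyl member's, changes from -4.1 kcal/mol to -3.6 kcal/mol, by 0.5 kcal/mol.

For the 134 pairs counted in this class, which 152 reactions make up, a barrier's move has a median size of 1.5 kcal/mol, a gap's move one of 0.2 kcal/mol, and eight of ten gaps move by no more than 0.5 kcal/mol; where the gap is called at M06-2X/def2-TZVP, in 79 pairs, the order holds at ωB97M-V/def2-TZVP in 73, turns in none and is too close to call in 6; this pair is one of those counted.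

Where a further pair of the class comes in, the gap at ωB97M-V/def2-TZVP is estimated as the gap at M06-2X/def2-TZVP, plus or minus 0.5 kcal/mol in eight cases of ten; against a gap's 0.2 kcal/mol, a barrier's own median move is 1.5 kcal/mol: twice as much or more; what is counted is what the change of level does to a pair's gap, not the error of either level.

With 0.5 kcal/mol, the move of this pair's gap lies within the allowance of 0.5 kcal/mol; the 2-pyridyl member has the lower barrier at M06-2X/def2-TZVP and at ωB97M-V/def2-TZVP alike: the order holds.

How often such an estimate holds was counted on some computed cases of the class; for further cases it may hold less often.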